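On the left of `CCC[C:6]1([Se@@:2](C)=[O:9])CCC[CH2:1]1>>CCC[C:6]1=[CH:1]CCC1.C[Se:2][OH:9]` stands a cyclopentane ring in which C6 bears a propyl chain and the selenium atom Se2, and carries no hydrogen. Se2 bears a methyl group and O9, drawn with a double bond, and its configuration is specified in the drawing. The ring neighbour of C6 on the reacting side is C1, a methylene carbon that bears H1 and one further hydrogen. As drawn, from left to right, this step is a selenoxide syn elimination. Oxygen O9 is the atom that receives the hydrogen: the H1-O9 bond forms and the H1-C1 bond breaks. The C6-Se2 bond breaks in the same step, which detaches selenium from the ring, and C1-C6 rises to a double bond while Se2-O9 drops to a single bond. The ring product `CCC[C:6]1=[CH:1]CCC1` is a cyclopentene in which C1 now bears one hydrogen. The second product `C[Se:2][OH:9]` has O9, now bearing the former H1, as a hydroxyl group on Se2. Both barriers are electronic energies in the gas phase, counted from the reactant at its lowest located minimum, on geometries from B3LYP-D3(BJ)/def2-SVP. This step's barrier reads 15.0 kcal/mol at B3LYP-D3(BJ)/def2-SVP and 17.5 kcal/mol at B3LYP-D3(BJ)/def2-TZVP, a move by +2.5 kcal/mol. Eight of ten of the 151 steps of its class computed alike show a move between +1.6 kcal/mol and +3.2 kcal/mol, with a median of +2.6 kcal/mol: this step lies inside that span. What carries over to a next step computed alike is the barrier at B3LYP-D3(BJ)/def2-SVP plus the class's median, with an allowance of 1.0 kcal/mol, as an estimate of the barrier at B3LYP-D3(BJ)/def2-TZVP: the sum lay that near in eight of ten or more of the steps counted. Before anything is added, this step's two barriers stand 2.5 kcal/mol apart; the median puts the sum at 17.6 kcal/mol, a distance of 0.1 kcal/mol: within the allowance. This step is itself among the 151 steps counted.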